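`CC(=O)[C:2]#[N+:3][O-:9].FC(F)(F)[C:7]#[CH:1]`

Five atoms carry every change in this step: C2, N3 and O9 of `CC(=O)[C:2]#[N+:3][O-:9]`, and C7 and C1 of `FC(F)(F)[C:7]#[CH:1]`. At the saddle point these reacting atoms form a ring of five atoms. What can be read off the drawings? C2 bears the acetyl group, N3 a formal positive charge, O9 a formal negative one. C7 bears the trifluoromethyl group, and C1 is the end of the alkyne that holds a hydrogen. C2-C7 forms and O9-C1 forms, so the two molecules become one, `CC(=O)[c:2]1[n:3][o:9][cH:1][c:7]1C(F)(F)F`. In the same step C2-N3 and C7-C1 each drop to a double bond.

The drawings tell which atoms join. They are silent on what the joining costs, and a cost means nothing until its terms are fixed. From where is it counted, in which kind of energy, and on whose geometries? Here is the convention: what follows is electronic energy at B3LYP-D3(BJ)/def2-SVP in the gas phase wherever nothing else is named, with each barrier counted from the separated molecules.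

How high is the saddle point on the surface where it was located? The optimised structures give a barrier in electronic energy above the separated molecules at B3LYP-D3(BJ)/def2-SVP in the gas phase that comes to 7.9 kcal/mol. And what is given back once the product is made? The answer is a reaction energy in electronic energy between the separate, relaxed molecules of the two sides at B3LYP-D3(BJ)/def2-SVP in the gas phase that comes to -87.1 kcal/mol.

A sceptic now asks how far one figure can be trusted as a property of the step. What do other levels say, each as a single point on those same optimised structures? With the basis set kept, one finds a barrier in electronic energy above the separated molecules at PBE0-D3(BJ)/def2-SVP//B3LYP-D3(BJ)/def2-SVP in the gas phase that comes to 8.3 kcal/mol. Set against the starting value, going from B3LYP-D3(BJ)/def2-SVP to PBE0-D3(BJ)/def2-SVP//B3LYP-D3(BJ)/def2-SVP, in electronic energy in the gas phase, moves the barrier, counted from the separated molecules, by 0.4 kcal/mol, which counts as about the same. The reaction energy here is a reaction energy in electronic energy between the separate, relaxed molecules of the two sides at PBE0-D3(BJ)/def2-SVP//B3LYP-D3(BJ)/def2-SVP in the gas phase that comes to -95.1 kcal/mol.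

Next, still in that basis set, comes a barrier in electronic energy above the separated molecules at ωB97X-D/def2-SVP//B3LYP-D3(BJ)/def2-SVP in the gas phase that comes to 11.7 kcal/mol. In this case going from B3LYP-D3(BJ)/def2-SVP to ωB97X-D/def2-SVP//B3LYP-D3(BJ)/def2-SVP, in electronic energy in the gas phase, raises the barrier, counted from the separated molecules, by 3.8 kcal/mol. Beside it stands a reaction energy in electronic energy between the separate, relaxed molecules of the two sides at ωB97X-D/def2-SVP//B3LYP-D3(BJ)/def2-SVP in the gas phase that comes to -93.6 kcal/mol.

What remains is the level with the other basis set, which yields a barrier in electronic energy above the separated molecules at M06-2X/def2-TZVP//B3LYP-D3(BJ)/def2-SVP in the gas phase that comes to 16.0 kcal/mol. Its product side lies at a reaction energy in electronic energy between the separate, relaxed molecules of the two sides at M06-2X/def2-TZVP//B3LYP-D3(BJ)/def2-SVP in the gas phase that comes to -87.3 kcal/mol. As for the barrier, going from B3LYP-D3(BJ)/def2-SVP to M06-2X/def2-TZVP//B3LYP-D3(BJ)/def2-SVP, in electronic energy in the gas phase, raises the barrier, counted from the separated molecules, by 8.1 kcal/mol.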